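Question: how does `C[C@@H:6]([CH:5]=[O:2])[C:4]([NH2:9])=[O:8]` rearrange in one step to `C[C@H]1O[C@H]1[O+]=[C-]N`, where on the path does the transition state lie, and how high is the climb?

Start with the drawn structures. C6 carries a methyl group, the aldehyde group made of C5 and O2, and the amide carbon C4. C4 in turn holds the carbonyl oxygen O8 and the amino nitrogen N9. In the product, C6, O2 and C5 make a three-membered ring. O8 is attached to C5 and bears a formal positive charge, and C4 bears a formal negative charge and keeps only O8 and N9 as neighbours. Three changes are therefore needed: C6-O2 forms, C5-O8 forms, and C6-C4 breaks. The double bond C5-O2 drops to a single bond. The reacting atoms form a ring of five atoms at the transition state.

What would one expect from this alone? The forecaster reasoned that the product is much less stable than the starting aldehyde amide, so the barrier should be very high and the transition state should be late. It pictured O8 adding to C5 as the opening move. The forecaster thought that this addition would push electron density onto O2 and would prepare the cleavage of C6-C4. It reasoned that O2 could close the small ring only once C6 had become electron-poor, so C6-C4 should change before C6-O2. The forecaster expected a path in two stages, with the ring closure as a separate second phase beyond the saddle.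

Now follow the path. Two conventions are needed here: barriers are counted from the minimum at the reactant end of the path; unless something else is named they are given in electronic energy, in the gas phase, at B3LYP-D3(BJ)/def2-SVP, and by bond order is meant the Wiberg bond order in the IAO basis.

Near the reactant end, the thing to look at is how close O8 stands to C5 and whether C6 still holds C4. The calculation gives that at 4% of the stretch of the path in which the bonds change the electronic energy at B3LYP-D3(BJ)/def2-SVP in the gas phase is 34.0 kcal/mol above the minimum at the reactant end of the path, with C6-O2 at 2.46 Å (bond order 0.08), C5-O8 at 2.06 Å (0.14), C6-C4 at 1.68 Å (0.92).

The next place to look is the top of the path, with the same three bonds in view. There the calculation gives that at 68% of that stretch the energy is 101.6 kcal/mol, with C6-O2 at 2.02 Å (bond order 0.45), C5-O8 at 1.56 Å (0.68), C6-C4 at 2.35 Å (0.28). For the position on the path, the transition state comes at 68% of the stretch of the path in which the bonds change. On that question of position, the blind forecast that the transition state would be late holds: judged by how far the bond changes have come, the transition state is late.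

How do the three bonds compare at the saddle? According to the calculation, at the transition state, C5-O8 and C6-C4 are about equally far along, and at the transition state, C6-O2 is less advanced than C6-C4.

What of the sequence along the whole path? The calculation places the midpoints as follows: C5-O8 reaches half of its change at 51% of the stretch of the path in which the bonds change, C6-C4 reaches half of its change at 57% of that stretch, and C6-O2 reaches half of its change at 70% of that stretch. On the sequence: the blind forecast that C6-C4 would change before C6-O2 along the path has the numbers leaning its way: they put C6-C4 ahead, though not by enough on every measure for a firm call. On the profile: the forecast that the path would run in two stages does not hold: the path runs in one stage.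

Last comes the height. The calculation gives a barrier of 101.6 kcal/mol in electronic energy above the minimum at the reactant end of the path at B3LYP-D3(BJ)/def2-SVP in the gas phase. A second functional on the same geometries gives a barrier of 101.7 kcal/mol in electronic energy above the minimum at the reactant end of the path at ωB97M-V/def2-TZVP//B3LYP-D3(BJ)/def2-SVP in the gas phase. On the height: the blind forecast of 60.0 kcal/mol for the barrier in electronic energy above the minimum at the reactant end of the path at B3LYP-D3(BJ)/def2-SVP in the gas phase came out 41.6 kcal/mol too low.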